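Can you walk me through how these two molecules become one ring?

Gladly. Let us begin at the reactant end of the path and read the drawing slowly. Here is the reaction with its labels: `C[C:8](C)=[S+:1][O-:5].COC(C[C:6]#[CH:9])OC>>COC(C[C:6]1=[CH:9][C:8](C)(C)[S:1][O:5]1)OC`. The left partner is `C[C:8](C)=[S+:1][O-:5]`. Its central sulfur S1 carries a positive formal charge and holds two neighbours: the oxygen O5, with a negative formal charge, and the carbon C8, which bears two methyl groups and is double-bonded to S1. The right partner is `COC(C[C:6]#[CH:9])OC`. Its triple bond joins C6 to the terminal carbon C9, which carries one hydrogen, and C6 is tied through a methylene group to a carbon bearing two methoxy groups. That side chain is drawn unchanged on the right of the arrow. The step drawn here, read from left to right, is a 1,3-dipolar cycloaddition of a sulfine (a thiocarbonyl oxide) to an alkyne.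

Now compare the two sides atom by atom. In `COC(C[C:6]1=[CH:9][C:8](C)(C)[S:1][O:5]1)OC` C8 is bonded to C9, and O5 is bonded to C6, so two bonds form: C8-C9 and O5-C6. C8-S1 drops to a single bond. C6 and C9 remain joined, now by a double bond inside the ring. Walking round that ring from S1 you meet O5, C6, C9 and C8, and then S1 again. The two methyl groups stay on C8, which now has four single bonds.

Two conventions come in here. The level is B3LYP-D3(BJ)/def2-SVP in the gas phase and the energies are given in electronic energy, unless something else is named; a barrier is counted from the complex of the two partners. Bond orders are Wiberg bond orders in the IAO basis.

Now keep your eye on C8-C9 and O5-C6: 4% into the stretch of the path in which the bonds change, the electronic energy at B3LYP-D3(BJ)/def2-SVP in the gas phase stands at 11.6 kcal/mol above the complex of the two partners; C8-C9 is 2.53 Å long (bond order 0.07), O5-C6 is 2.57 Å long (0.06).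

Where does the transition state lie? The transition state lies at 35% of the stretch of the path in which the bonds change. Judged by how far the bond changes have come, the transition state is early. The climb to this saddle point is a barrier of 20.5 kcal/mol in electronic energy above the complex of the two partners at B3LYP-D3(BJ)/def2-SVP in the gas phase. Beside it stands a barrier of 27.7 kcal/mol in electronic energy above the complex of the two partners at ωB97M-V/def2-TZVP//B3LYP-D3(BJ)/def2-SVP in the gas phase.

And the two new bonds: do C8-C9 and O5-C6 change together, or one after the other? Along the path O5-C6 lags behind C8-C9. Along the path the bonds change in one stage. In numbers, C8-C9 reaches half of its change at 42% of the stretch of the path in which the bonds change, and O5-C6 reaches half of its change at 58% of that stretch.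

Beyond the saddle point, return to C8-C9 and O5-C6: 49% into the stretch of the path in which the bonds change, the electronic energy at B3LYP-D3(BJ)/def2-SVP in the gas phase stands at 16.8 kcal/mol above the complex of the two partners; C8-C9 is 1.94 Å long (bond order 0.62), O5-C6 is 2.14 Å long (0.42).

At 49% of that stretch the path is not yet at its end: the energy there lies 68.4 kcal/mol above the minimum at the product end of the path. The step as a whole has a reaction energy in electronic energy between the minima at the two ends of the path at B3LYP-D3(BJ)/def2-SVP in the gas phase that comes to -51.6 kcal/mol. The def2-SVP basis is too small for the bonds of oxidised sulfur. On the same geometries the more reliable ωB97M-V/def2-TZVP gives this step a reaction energy of -43.6 kcal/mol.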